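`COC(=O)[N-:3][N+:5](C)=[CH2:2].c1cc([C:7]#[CH:1])ccn1>>COC(=O)[N:3]1[N:5](C)[CH2:2][C:7](c2ccncc2)=[CH:1]1`

`C[N+:5](=[CH2:2])[N-:3]C(=O)C(F)(F)F.c1cc([C:7]#[CH:1])ccn1>>C[N:5]1[CH2:2][C:7](c2ccncc2)=[CH:1][N:3]1C(=O)C(F)(F)F`

The two reactions drawn here belong to one class: read from left to right, each is a 1,3-dipolar cycloaddition of an azomethine imine to an alkyne.

The single change between the two drawings lies on one carbonyl carbon: in the methoxy member it bears a methoxy group, and in the trifluoromethyl member it bears a trifluoromethyl group. Everything else in the two azomethine imines is drawn alike. N3 carries the formal negative charge and is bonded to the carbonyl carbon and to N5. N5 carries the formal positive charge, a methyl group and a double bond to the methylene carbon C2. Both members share one alkyne partner, a pyridine ring with an ethynyl group on the carbon opposite the ring nitrogen. In that alkyne, C7 is bonded to the pyridine ring and C1 is the terminal carbon with its hydrogen.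

In both members, C2-C7 forms and N3-C1 forms, and no bond is drawn as breaking. C2-N5 drops to a single bond. C7-C1, a triple bond in the alkyne, drops to a double bond. The changed group therefore stands on the carbon attached to N3, one atom removed from an atom that gains a bond, and that carbonyl carbon is itself outside the bonds that change.

Each product is a neutral five-membered ring of two adjacent nitrogens and three carbons. Around the ring run N3, N5, C2, C7 and C1, with the pyridine ring on C7, the methyl group on N5 and the carbonyl group, methoxy or trifluoromethyl, on N3.

The barriers are given at B3LYP-D3(BJ)/def2-SVP, in the gas phase, all of them; both kinds of energy rest on the geometries computed at B3LYP-D3(BJ)/def2-SVP, and the harmonic frequencies are computed there too; two barriers that lie 1.0 kcal/mol or less apart count as too close to call; the two barriers have the same kind of zero: the separated molecules; the zero-point-corrected energy is the electronic energy plus the zero-point energy of the harmonic vibrations.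

The methoxy member's barrier stands at 4.5 kcal/mol and the trifluoromethyl member's at 6.6 kcal/mol in electronic energy; the methoxy member's is the lower by 2.1 kcal/mol.

In the zero-point-corrected energy, the methoxy member has a barrier of 5.3 kcal/mol and the trifluoromethyl member one of 7.4 kcal/mol; the gap is 2.1 kcal/mol, and the lower barrier is the methoxy member's.

The barriers move by +0.8 kcal/mol for the methoxy member and by +0.8 kcal/mol for the trifluoromethyl member between electronic energy and the zero-point-corrected energy: taken as the trifluoromethyl member's barrier less the methoxy member's, the gap is +2.1 kcal/mol before the change and after, the same to the tenth.

Among 99 counted pairs that 121 reactions of the class form, the sizes of the moves have these medians: 1.0 kcal/mol for a barrier, 0.2 kcal/mol for a gap; for eight of ten gaps the move is 0.3 kcal/mol or less; where the gap is called in electronic energy, in 71 pairs, the order holds in the zero-point-corrected energy in 70, turns in none and is too close to call in 1; this pair is one of those counted.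

With a further pair of the class in view, carry the gap over from electronic energy to the zero-point-corrected energy unchanged and allow 0.3 kcal/mol, which covers eight cases of ten; against a gap's 0.2 kcal/mol, a barrier's own median move is 1.0 kcal/mol: twice as much or more; these numbers are on the change of the kind of energy alone, not on how true the harmonic treatment is.

This pair's gap moves by 0.0 kcal/mol, within the allowance of 0.3 kcal/mol; the pair's order holds: the methoxy member has the lower barrier in electronic energy and in the zero-point-corrected energy.

How often such an estimate holds was counted on some computed cases of the class; for further cases it may hold less often.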